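I begin with the step as drawn: `[C@H]1([N:9](C(C)C)C)C[C@@H](NS(C)(=O)=O)[C@@H](N2C([C@H](CC2)NC(c2cc(C(F)(F)F)ccc2)=O)=O)CC1.C=C[CH2:1][Br:4]>>C=C[CH2:1][N@@+:9](C)(C(C)C)[C@@H]1CC[C@H](N2CC[C@H](NC(=O)c3cccc(C(F)(F)F)c3)C2=O)[C@H](NS(C)(=O)=O)C1.[Br-:4]`.

The forecaster reasoned that making an ion pair from neutral partners should be costly. As drawn, the step is a substitution of halide by a tertiary amine.

I read the structures myself. N9 is the amine nitrogen of the substrate. It carries a methyl group, an isopropyl group and a ring carbon. C1 is the methylene carbon of the allyl bromide, and it holds Br4. Two bonds change: N9-C1 forms and C1-Br4 breaks. I commit to that and go on.

What did the forecaster make of this? It reasoned that the cost of the ion pair should show at the saddle point as a carbon-bromine bond stretched well past its normal length. It expected the allylic double bond to help. The forecaster judged bromide a good leaving group. The forecaster thought that placing a fourth substituent on N9 would cost energy. It reasoned that this cost should hold the forming bond at a somewhat longer distance than a small amine would need. The forecaster argued that the sulfonamide and amide hydrogens could reach the departing bromide. It reasoned that this contact should offset the cost at N9 and let the bromide leave further. It expected this help to lower the barrier. The forecaster concluded with one figure for the barrier and one length for each of N9-C1 and C1-Br4.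

Now I turn to the calculation. The neural network potential OrbMol v2 supplied energies and structures. The zero is the complex of both partners, in gas-phase electronic energy, where nothing else is named.

How high does the barrier lie? I get a 31.6 kcal/mol barrier from the calculation. The blind forecast of 17.0 kcal/mol for the barrier lies 14.6 kcal/mol under the calculated value. The path began from one starting conformer.

How far have the two bonds changed at the transition state? GFN2-xTB supplied both the charges and the Wiberg bond orders. The optimised saddle point carries a bond order of 0.34 for N9-C1 at the saddle point and a bond order of 0.43 for C1-Br4.

Now I take the bond that breaks. The reactant has C1-Br4 of length 1.96 Å at the path's start. The saddle point has C1-Br4 measuring 2.61 Å in the transition structure. The guess of 2.55 Å for C1-Br4 is 0.06 Å shorter than the calculated value.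

That leaves the bond that forms. The product has N9-C1 at 1.54 Å at the path's end. In the computed saddle point I find N9-C1 measuring 2.05 Å in the transition state. The forecast of 2.12 Å for N9-C1 is 0.07 Å longer than the calculated value. The potential was trained to match ωB97M-V with def2-TZVPD.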